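The question is which bonds change in `CCC(=O)[C:8](/[CH:5]=[CH:3]/COC[CH:1]=[CH2:6])=[CH2:2]>>CCC(=O)[C:8]1=[CH:5][C@H:3]2COC[C@H:1]2[CH2:6][CH2:2]1`, how high the barrier is and where the transition state lies on the path.

A propanoyl group sits on C8, and C8 also carries the methylene end C2 and the link to C5. C5 is double-bonded to C3, so C2, C8, C5 and C3 form a conjugated chain of four carbons. C3 carries a methylene, an ether oxygen and a second methylene, and this tether ends at C1. C1 is double-bonded to the terminal methylene C6.

As drawn, from left to right, this step is an intramolecular Diels-Alder reaction.

C3-C1 and C2-C6 form as new bonds. C8-C2, C3-C5 and C1-C6 each drop to a single bond, and C5-C8 rises to a double bond. The drawn product holds a five-membered ring with the ether oxygen in it, fused to a six-membered ring of carbon atoms.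

The forecaster reasoned that the acyl group on C8 and the unactivated alkene would give no strong pairing, so the path should run in one stage. The short tether should hold C3 and C1 close from the outset, so C3-C1 would change before C2-C6. The forecaster reasoned that the energy released would pull the transition state toward the reactants, but that both forming bonds would be well developed, so the transition state should be central. The forecaster thought that the unactivated alkene and the cis fusion asked of the tether would keep the barrier in the range of thermal reactions between unactivated partners.

Turning to the calculation, the level is B3LYP-D3(BJ)/def2-SVP in the gas phase, the energies are given in electronic energy and a barrier is counted from the minimum at the reactant end of the path, unless something else is named. Throughout, the bond orders are of Wiberg's kind, in the IAO basis.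

Where does the transition state lie? The transition state lies at 41% of the stretch of the path in which the bonds change. The blind forecast that the transition state would be central does not hold: judged by how far the bond changes have come at the transition state, 31% on average (under 40% early, over 60% late), the transition state is early; the per cent of the stretch says where it lies on the way, which is another measure.

The pairs to watch are C3 with C1 and C2 with C6: 41% of the way along the stretch of the path in which the bonds change, the electronic energy at B3LYP-D3(BJ)/def2-SVP in the gas phase lies 14.2 kcal/mol above the minimum at the reactant end of the path; C3-C1 measures 2.39 Å (bond order 0.25), C2-C6 measures 2.19 Å (0.38).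

For the height of this point, the calculation gives a barrier of 19.4 kcal/mol above the minimum at the reactant end of the path, in electronic energy at ωB97M-V/def2-TZVP//B3LYP-D3(BJ)/def2-SVP in the gas phase. Beside it stands a barrier of 14.2 kcal/mol above the minimum at the reactant end of the path, in electronic energy at B3LYP-D3(BJ)/def2-SVP in the gas phase. The blind forecast of 24.0 kcal/mol for the barrier in electronic energy above the minimum at the reactant end of the path at B3LYP-D3(BJ)/def2-SVP in the gas phase proved 9.8 kcal/mol too high.

Do C3-C1 and C2-C6 change together or one after the other? The blind forecast that C3-C1 would change before C2-C6 along the path has the numbers leaning against it: they put C2-C6 ahead, though not by enough on every measure for a firm call.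

How many stages does the path have? The forecast that the path would run in one stage holds: the path runs in one stage.

Then comes a second look at C3-C1 and C2-C6: 75% of the way along the stretch of the path in which the bonds change, the electronic energy at B3LYP-D3(BJ)/def2-SVP in the gas phase lies 7.2 kcal/mol below the minimum at the reactant end of the path; C3-C1 measures 2.05 Å (bond order 0.71), C2-C6 measures 1.76 Å (0.88).

The point at 75% of that stretch is not the path's end: its energy stands 36.7 kcal/mol above the minimum at the product end of the path. The step has a reaction energy of -43.9 kcal/mol between the minima at the two ends of the path, in electronic energy at B3LYP-D3(BJ)/def2-SVP in the gas phase.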